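`C1C[N+:8]([O-:6])=[CH:9]C1.FC(F)(F)OC[C:4]#[CH:7]>>FC(F)(F)OC[C:4]1=[CH:7][O:6][N:8]2CCC[C@H:9]21`

`C1C[N+:8]([O-:6])=[CH:9]C1.FC[C:4]#[CH:7]>>FC[C:4]1=[CH:7][O:6][N:8]2CCC[C@H:9]21`

The two reactions shown share their class: either one, taken from left to right as drawn, is a 1,3-dipolar cycloaddition of a nitrone to an alkyne.

Only one thing changes between the two: the trifluoromethoxy member has a trifluoromethoxy group where the fluoro member has a fluorine atom. Left-hand side, both members: the five-membered cyclic nitrone, with N8 positive, O6 negative and a double bond between C9 and N8, plus a terminal alkyne, C4 triple-bonded to C7, with a hydrogen on C7 and a methylene carbon on C4. Right-hand side, both members: one bicyclic molecule with no formal charges. Its new five-membered ring runs through C9, C4, C7, O6 and N8, and shares C9-N8 with the old nitrone ring. Two bonds form: C9-C4 and O6-C7. As drawn, no bond is gone outright, but C9-N8 drops to a single bond and C4-C7 drops to a double bond. The changed group sits on none of these atoms. It hangs on the methylene carbon, so one atom stands between it and C4. On the right-hand side that methylene carbon lies outside the new ring, on ring atom C4, and the group keeps that same place.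

Neither the kind of energy nor the medium changes: each number is an electronic reaction energy in the gas phase; lower means more negative or less positive, and a lower member is named only where the two differ by more than 1.0 kcal/mol; reactants and products keep the structures optimised at B3LYP-D3(BJ)/def2-SVP, at whichever level their energy is computed; for both members the reaction energy is taken between the separate, relaxed molecules of the two sides, right-hand side less left-hand side.

Taken at B3LYP/def2-SVP, the reaction energy is -45.9 kcal/mol in the trifluoromethoxy member's case and -47.0 kcal/mol in the fluoro member's; the fluoro member's reaction energy is the lower of the two, by 1.1 kcal/mol.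

The trifluoromethoxy member has a reaction energy of -53.8 kcal/mol at B3LYP-D3(BJ)/def2-SVP, the fluoro member one of -53.7 kcal/mol: a difference of 0.1 kcal/mol, too close to call.

Subtracting the trifluoromethoxy member's reaction energy from the fluoro member's gives the energy of a formal exchange: the fluoro member's reaction forwards, the trifluoromethoxy member's backwards.

The step from B3LYP/def2-SVP to B3LYP-D3(BJ)/def2-SVP changes the reaction energy of the trifluoromethoxy member by -7.9 kcal/mol and that of the fluoro member by -6.7 kcal/mol; the difference was -1.1 kcal/mol and becomes +0.1 kcal/mol: a change of 1.2 kcal/mol.

The count for this class covers 482 pairs built from 461 reactions: this change of level shifts a reaction energy by 6.6 kcal/mol and the difference within a pair by 0.6 kcal/mol, median sizes; in eight pairs out of ten the difference changes by at most 1.2 kcal/mol; ranking is possible at B3LYP/def2-SVP for 345 pairs: at B3LYP-D3(BJ)/def2-SVP the ranking comes out the same in 291, opposite in 1, too close to call in 53; this pair is one of the pairs counted for the class.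

Given a further pair from this class, take the difference at B3LYP-D3(BJ)/def2-SVP to be its value at B3LYP/def2-SVP: within 1.2 kcal/mol of that value eight times out of ten; the lower member stays the lower in 291 of 345 pairs that can be ranked; one reaction energy alone shifts by 6.6 kcal/mol in the median, at least double the 0.6 kcal/mol of a difference; the 1.2 kcal/mol reflects how the differences scatter, not how accurate either level is.

For this pair the rule is off by 1.2 kcal/mol, a miss within the 1.2 kcal/mol that covers eight pairs in ten; at B3LYP/def2-SVP the lower reaction energy belongs to the fluoro member; at B3LYP-D3(BJ)/def2-SVP the call is too close.

How often such an estimate holds was counted on some computed cases of the class; for further cases it may hold less often.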